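Start with what sits on the reacting atoms in `Clc1ccccc1C[S:2][O:7][CH2:3][C:4]#[CH:8]>>Clc1ccccc1C[S@@:2]([CH:8]=[C:4]=[CH2:3])=[O:7]`. S2 carries a chlorobenzyl group and O7. O7 is bonded to the methylene carbon C3, and C3 is bonded to C4, the inner carbon of a terminal alkyne. C8 is the open end of that alkyne. On the right-hand side, S2 holds the chlorobenzyl group, O7 and C8, and C3 has become the methylene end of an allene.

As drawn, from left to right, this step is a [2,3]-sigmatropic rearrangement of a propargylic sulfenate to an allenyl sulfoxide.

Reading the two drawings side by side, C8-S2 forms and C3-O7 breaks. O7-S2 rises to a double bond, and so does C4-C3, while C4-C8 drops from a triple to a double bond.

From the structures one would expect S2, O7, C3, C4 and C8 to close into a ring of five atoms, with the two bond changes coupled through it. That should give one transition state and no intermediate. The forecaster reasoned that a weak sulfur-oxygen single bond would be traded for a strong sulfinyl bond and a new carbon-sulfur bond. It concluded that this large driving force would place the transition state early. The forecaster argued that C3-O7 should stretch and put carbocation character on C3 before the soft sulfur had built much overlap with C8. The forecaster inferred its barrier from the compact ring and the easy reach of sulfur across to C8.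

Now to the computed path. What follows is electronic energy at B3LYP-D3(BJ)/def2-SVP in the gas phase wherever nothing else is named, with each barrier counted from the minimum at the reactant end of the path. Bond orders are Wiberg bond orders in the IAO basis.

The two bonds to watch are C8-S2 and C3-O7. At 26% of the stretch of the path in which the bonds change the electronic energy at B3LYP-D3(BJ)/def2-SVP in the gas phase is 15.9 kcal/mol above the minimum at the reactant end of the path, with C8-S2 at 2.53 Å (bond order 0.19), C3-O7 at 1.60 Å (0.77).

Where does the transition state lie? The transition state lies at 43% of the stretch of the path in which the bonds change. The blind forecast that the transition state would be early does not hold: judged by how far the bond changes have come at the transition state, 47% on average (under 40% early, over 60% late), the transition state is central; the per cent of the stretch says where it lies on the way, which is another measure.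

Next, the height of the pass. The calculation puts it at a barrier of 23.4 kcal/mol in electronic energy above the minimum at the reactant end of the path at ωB97M-V/def2-TZVP//B3LYP-D3(BJ)/def2-SVP in the gas phase. Beside that figure stands a barrier of 20.4 kcal/mol in electronic energy above the minimum at the reactant end of the path at B3LYP-D3(BJ)/def2-SVP in the gas phase. The blind forecast of 17.0 kcal/mol for the barrier in electronic energy above the minimum at the reactant end of the path at B3LYP-D3(BJ)/def2-SVP in the gas phase lies 3.4 kcal/mol under the calculated value.

Do C8-S2 and C3-O7 change one after the other? C8-S2 reaches half of its change at 47% of the stretch of the path in which the bonds change, and C3-O7 reaches half of its change at 43% of that stretch. The blind forecast that C3-O7 would change before C8-S2 along the path stays open: the calculation does not settle it.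

The forecast that the path would run in one stage holds: the path runs in one stage.

On the far side of the pass, the atoms to look at are again C8 and S2, then C3 and O7. At 98% of the stretch of the path in which the bonds change the electronic energy at B3LYP-D3(BJ)/def2-SVP in the gas phase is 7.1 kcal/mol above the minimum at the reactant end of the path, with C8-S2 at 1.88 Å (bond order 0.77), C3-O7 at 2.74 Å (0.05).

At 98% of that stretch the path is not yet at its end: the energy there lies 5.8 kcal/mol above the minimum at the product end of the path. The whole step comes with a 1.3 kcal/mol reaction energy in electronic energy between the minima at the two ends of the path at B3LYP-D3(BJ)/def2-SVP in the gas phase. Oxidised sulfur needs a larger basis than def2-SVP. B3LYP-D3(BJ)/def2-SVP puts this step's reaction energy too high: on the same geometries ωB97M-V/def2-TZVP gives -5.2 kcal/mol. In electronic energy the step is therefore downhill, not uphill.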